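Look at this step with me, and keep your eye on the atom labels: `C/[N:2]=[N+:6](\C)[N-:4]c1cc(F)cc(F)c1.Cl[C:3]#[CH:7]>>C[N:2]1[N:6](C)[N:4](c2cc(F)cc(F)c2)[CH:7]=[C:3]1Cl`.

The forecaster reasoned that a dipole made only of nitrogen should have a high-lying occupied pi orbital. The step drawn here, read from left to right, is a 1,3-dipolar cycloaddition of an azimine to an alkyne. Partner A is `C/[N:2]=[N+:6](\C)[N-:4]c1cc(F)cc(F)c1`, which bears N2, N4 and N6, and partner B is `[CH:7]#[C:3]Cl`, which bears C3 and C7.

What can you read off the drawing? N2 carries a methyl group, and N6 carries another along with the formal positive charge. N4 carries the difluorophenyl ring and the formal negative charge. On the other molecule, C3 bears the chlorine and C7 bears the hydrogen. Two bonds form, N2-C3 and N4-C7, and they close a five-membered ring of N2, N6, N4, C7 and C3. N2-N6 drops to a single bond, and C3-C7 drops from a triple to a double bond.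

What did the forecaster make of this? The forecaster expected electrons to flow from partner A into partner B. It reasoned that the chlorine on C3 should put the larger acceptor coefficient on C7. It judged that N2 should be the stronger donor, and it expected the difluorophenyl ring to temper N4. Still, the forecaster expected N4 to come closer to C7 than N2 comes to C3. It reasoned that C7 should be the better acceptor site. It also reasoned that the chlorine on C3 and the methyl group on N2 should keep that pair further apart. And the height of the barrier? The forecaster thought that azimines are reactive dipoles and that partner B is a small, activated alkyne. The forecaster inferred a value for the climb from those two points. Where should the saddle point sit? It expected the transition state to lie at roughly the midpoint of bond formation.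

Now to the calculation, starting with the distances. The optimised structure has N2-C3 measuring 2.10 Å at the transition state, on the way to N2-C3 measuring 1.40 Å at the product end of the path. The blind forecast of 2.35 Å for N2-C3 at the transition state was 0.25 Å too long. What about the other new bond? The computed geometry has N4-C7 measuring 2.23 Å, and the path closes at N4-C7 measuring 1.44 Å at the product end of the path. The blind forecast of 2.15 Å for N4-C7 at the transition state was 0.08 Å too short, which counts as a hit. N4-C7 at the transition state, 2.23 Å, is longer than N2-C3, 2.10 Å. The blind forecast that N4-C7 would be the shorter forming bond does not hold.

How far have the bonds come by then? By bond order is meant the Wiberg bond order in the IAO basis, by charge the IAO charge, at B3LYP-D3(BJ)/def2-SVP. You can read an N2-C3 bond order of 0.35 at the transition state and an N4-C7 bond order of 0.29 from the calculation. The old framework stands at an N2-N6 bond order of 1.30, a C3-C7 bond order of 2.44 and an N6-N4 bond order of 1.28. N2-C3 has made 32% of its change in bond order, and N4-C7 has made 28% of its change in bond order. The two forming bonds have made 30% of their change in bond order on average. At the transition state, N2-C3 and N4-C7 are about equally far along. Where does that leave the saddle point? The blind forecast that the transition state would be central does not hold: the saddle point is early.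

How much charge has crossed between the partners by this point? Partner A has given up 0.08 e of charge at the transition state, and partner B has taken up 0.08 e of charge at the transition state. The path has a single stage.

That brings you to the energies. Barriers are counted from the separated molecules; unless something else is named they are given in electronic energy, in the gas phase, at ωB97M-V/def2-TZVP//B3LYP-D3(BJ)/def2-SVP. How does the climb break down? The 13.3 kcal/mol of electronic energy to distort partner A, the 13.5 kcal/mol of electronic energy to distort partner B and the electronic interaction energy of -15.3 kcal/mol between them add up to the barrier of 11.5 kcal/mol in electronic energy above the separated molecules at B3LYP-D3(BJ)/def2-SVP in the gas phase. The whole step, from one side of the arrow to the other, comes to a -63.0 kcal/mol reaction energy in electronic energy between the separate, relaxed molecules of the two sides at ωB97M-V/def2-TZVP//B3LYP-D3(BJ)/def2-SVP in the gas phase. And the height you came for? The calculation arrives at a 15.3 kcal/mol barrier in electronic energy above the separated molecules at ωB97M-V/def2-TZVP//B3LYP-D3(BJ)/def2-SVP in the gas phase. The blind forecast of 16.0 kcal/mol for the barrier in electronic energy above the separated molecules at ωB97M-V/def2-TZVP//B3LYP-D3(BJ)/def2-SVP in the gas phase was 0.7 kcal/mol too high, which counts as a hit.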